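What changes when this chain hands a hydrogen from one end to the other, and how high is the barrier?

Good question, and the place to begin is with the groups around the reacting atoms in the reaction as drawn: `Fc1cccc([C:3](=[CH2:5])/[CH:10]=[CH:8]\[CH:6]=[CH:2]/[CH3:9])c1>>Fc1cccc(/[C:3]([CH3:5])=[CH:10]/[CH:8]=[CH:6]\[CH:2]=[CH2:9])c1`. As drawn, from left to right, this step is a [1,7]-sigmatropic hydrogen shift.

On the left, C9 is a methyl carbon at one end of the chain, attached to C2, and H9 is one of its three hydrogens. At the other end stands C5, a methylene carbon doubly bonded to C3. C3 is the one branching point of the chain: it carries a phenyl ring with a fluorine atom meta to the attachment point, and it also carries C10. Along the chain, the reactant has three double bonds, C3-C5, C8-C10 and C2-C6, joined by the single bonds C3-C10 and C6-C8. The C8-C10 and C2-C6 double bonds are both drawn cis, with the chain continuing on the same side at each. C2, C6, C8 and C10 each bear one hydrogen and no other substituent.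

Now the changes. The H9-C9 bond breaks and the H9-C5 bond forms, which carries H9 from one end of the chain to the other. C3-C5, C8-C10 and C2-C6 each drop to a single bond, while C9-C2, C6-C8 and C10-C3 each rise to a double bond. What is new in the product is a methyl group at C5, a methylene end at C9, and a C3 doubly bonded to C10, with the phenyl ring drawn trans to C8.

Gas phase, electronic energies, barriers from the reactant at its lowest located minimum; the geometries come from B3LYP-D3(BJ)/def2-SVP. At M06-2X/def2-TZVP this step's barrier is 24.4 kcal/mol, at ωB97M-V/def2-TZVP 26.3 kcal/mol: a move by +1.9 kcal/mol. The class's own record, 151 steps computed alike: a median move of +1.4 kcal/mol, eight of ten from +1.0 kcal/mol to +1.9 kcal/mol: this step lies at the upper edge of that span. A next step of this class computed alike: its barrier at M06-2X/def2-TZVP plus the class's median, give or take 0.5 kcal/mol, is what to expect at ωB97M-V/def2-TZVP: it held in eight of ten or more of these steps. Tried on this step: 25.8 kcal/mol expected, 26.3 kcal/mol found at ωB97M-V/def2-TZVP: off by 0.5 kcal/mol, inside the allowance.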